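`C[C:4](C)([CH2:2]O)[CH:1](O)[CH:3]=O`

How high is the barrier of this step, and how far does the number differ from one level of theory to another?

Let us begin with the ring of four reacting atoms at the saddle point: C1, C2, C3 and C4, the atoms among which the bonds change. The reaction as drawn is `C[C:4](C)([CH2:2]O)[CH:1](O)[CH:3]=O>>C[C:4](C)=[CH:1]O.O=[CH:3][CH2:2]O`. In the reactant, C4 carries two methyl groups, the hydroxymethyl carbon C2 and the carbon C1. C1 bears a hydroxyl group and is joined to the aldehyde carbon C3. On the product side, C4 and C1 stand in `CC(C)=CO` with a double bond between them, while C2 and C3 stand in `O=CCO`, joined to each other.

Now read the two sides against each other. The bond C2-C3 forms. C4-C2 breaks, and C1-C3 breaks. C4-C1 rises to a double bond. The hydroxyl groups on C1 and C2 and the carbonyl oxygen on C3 stay on their carbons.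

The saddle point and the minima on both sides were optimised at B3LYP-D3(BJ)/def2-SVP in the gas phase. Each other level is a single-point energy on those geometries. Two things are open, then. What barrier does each of the other levels give for this step? And how far does each of those barriers stand from the one at the geometry's own level?

For what comes next, energies are given in electronic energy at B3LYP-D3(BJ)/def2-SVP in the gas phase, unless something else is named, and a barrier is counted from the minimum at the reactant end of the path. Our starting point is the geometry's own level, where the step has a 69.0 kcal/mol barrier in electronic energy above the minimum at the reactant end of the path at B3LYP-D3(BJ)/def2-SVP in the gas phase. Take the other levels by their names, beginning with the one that shares the geometry's basis set. That single point gives a 69.4 kcal/mol barrier in electronic energy above the minimum at the reactant end of the path at B3LYP/def2-SVP//B3LYP-D3(BJ)/def2-SVP in the gas phase. The two remaining levels differ from the geometry's level in functional and in basis set, and they share one basis set with each other. The first of them comes to a 74.2 kcal/mol barrier in electronic energy above the minimum at the reactant end of the path at M06-2X/def2-TZVP//B3LYP-D3(BJ)/def2-SVP in the gas phase. The last one comes to a 74.6 kcal/mol barrier in electronic energy above the minimum at the reactant end of the path at ωB97M-V/def2-TZVP//B3LYP-D3(BJ)/def2-SVP in the gas phase.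

Now the energy between the two ends of the path, level by level. The geometry's own level has a reaction energy of 14.9 kcal/mol in electronic energy between the minima at the two ends of the path at B3LYP-D3(BJ)/def2-SVP in the gas phase. Its companion on the same basis set has a reaction energy of 13.1 kcal/mol in electronic energy between the minima at the two ends of the path at B3LYP/def2-SVP//B3LYP-D3(BJ)/def2-SVP in the gas phase. The next level gives a reaction energy of 15.9 kcal/mol in electronic energy between the minima at the two ends of the path at M06-2X/def2-TZVP//B3LYP-D3(BJ)/def2-SVP in the gas phase. The last level gives a reaction energy of 17.4 kcal/mol in electronic energy between the minima at the two ends of the path at ωB97M-V/def2-TZVP//B3LYP-D3(BJ)/def2-SVP in the gas phase.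

That leaves your second question, how far each barrier stands from the geometry's own level, and we keep the same order of levels. For the level on the shared basis set, going from B3LYP-D3(BJ)/def2-SVP to B3LYP/def2-SVP//B3LYP-D3(BJ)/def2-SVP, in electronic energy in the gas phase, moves the barrier, counted from the minimum at the reactant end of the path, by 0.3 kcal/mol, which counts as about the same. For the next level, going from B3LYP-D3(BJ)/def2-SVP to M06-2X/def2-TZVP//B3LYP-D3(BJ)/def2-SVP, in electronic energy in the gas phase, raises the barrier, counted from the minimum at the reactant end of the path, by 5.2 kcal/mol. And for the last one, going from B3LYP-D3(BJ)/def2-SVP to ωB97M-V/def2-TZVP//B3LYP-D3(BJ)/def2-SVP, in electronic energy in the gas phase, raises the barrier, counted from the minimum at the reactant end of the path, by 5.6 kcal/mol.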